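`FC(F)(F)c1ccc([C@H:4]([F:2])[CH2:5][SiH3:1])cc1`

Start with what the drawing shows. C4 carries a fluorine and an aryl ring, and the trifluoromethyl group stands para on that ring. C5 is a methylene next to C4, and it carries the silyl group. Silicon and fluorine thus sit on neighbouring carbons. The step as drawn is `FC(F)(F)c1ccc([C@H:4]([F:2])[CH2:5][SiH3:1])cc1>>[F:2][SiH3:1].FC(F)(F)c1ccc([CH:4]=[CH2:5])cc1`. As drawn, from left to right, this step is a four-centre beta-elimination of a 2-substituted ethylsilane. The Si1-F2 bond forms, the Si1-C5 and C4-F2 bonds break, and C5-C4 rises to a double bond.

The forecaster reasoned that the silicon-fluorine bond would outweigh the silicon-carbon bond it replaces by enough to pay for trading a carbon-fluorine sigma bond for a pi bond. It expected conjugation of the new double bond with the aryl ring to add some stabilization, and it concluded that the step would be downhill in electronic energy. The forecaster judged the four-centre geometry to be costly. The forecaster pictured fluorine moving to silicon with its electrons and C4 taking on cationic character. Silicon's readiness to accept a fifth contact should ease the cost. The aryl ring on C4 should stabilize the partial charge; the trifluoromethyl group should blunt that help somewhat. The forecaster judged that its estimate would have to balance the cost of the geometry against these aids.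

The level is ωB97M-V/def2-TZVP//B3LYP-D3(BJ)/def2-SVP in the gas phase and the energies are given in electronic energy, unless something else is named; a barrier is counted from the reactant at its lowest located minimum. The calculation finds a 30.7 kcal/mol barrier in electronic energy above the reactant at its lowest located minimum at ωB97M-V/def2-TZVP//B3LYP-D3(BJ)/def2-SVP in the gas phase. The blind forecast of 37.0 kcal/mol for the barrier in electronic energy above the reactant at its lowest located minimum at ωB97M-V/def2-TZVP//B3LYP-D3(BJ)/def2-SVP in the gas phase lies 6.3 kcal/mol over the calculated value.

Zero-point energy comes next, with a 29.3 kcal/mol barrier in electronic energy with zero-point energy above the reactant at its lowest located minimum at ωB97M-V/def2-TZVP//B3LYP-D3(BJ)/def2-SVP in the gas phase. Enthalpy comes out as a 29.1 kcal/mol barrier in enthalpy above the reactant at its lowest located minimum at ωB97M-V/def2-TZVP//B3LYP-D3(BJ)/def2-SVP in the gas phase. The free energy of activation is the free-energy difference between the transition state and the reactant, the quantity from which a rate is derived. The harmonic treatment yields a 30.0 kcal/mol barrier in free energy (harmonic, 1 atm) above the reactant at its lowest located minimum at ωB97M-V/def2-TZVP//B3LYP-D3(BJ)/def2-SVP in the gas phase. The treatment of the low modes enters next, with a 29.7 kcal/mol barrier in free energy (low modes after Grimme, 1 atm) above the reactant at its lowest located minimum at ωB97M-V/def2-TZVP//B3LYP-D3(BJ)/def2-SVP in the gas phase. The standard state is the final item, with a 30.0 kcal/mol barrier in free energy (harmonic, 1 M) above the reactant at its lowest located minimum at ωB97M-V/def2-TZVP//B3LYP-D3(BJ)/def2-SVP in the gas phase and a 29.7 kcal/mol barrier in free energy (low modes after Grimme, 1 M) above the reactant at its lowest located minimum at ωB97M-V/def2-TZVP//B3LYP-D3(BJ)/def2-SVP in the gas phase.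

There remains the question of where the step leads. The path ends in a -18.5 kcal/mol reaction energy in electronic energy between the minima at the two ends of the path at ωB97M-V/def2-TZVP//B3LYP-D3(BJ)/def2-SVP in the gas phase. The calculation also returns a -15.5 kcal/mol reaction energy in electronic energy between the minima at the two ends of the path at B3LYP-D3(BJ)/def2-SVP in the gas phase. The step further has a -15.0 kcal/mol reaction energy in electronic energy between the separate, relaxed molecules of the two sides at ωB97M-V/def2-TZVP//B3LYP-D3(BJ)/def2-SVP in the gas phase. The blind forecast of -10.0 kcal/mol for the reaction energy in electronic energy between the separate, relaxed molecules of the two sides at ωB97M-V/def2-TZVP//B3LYP-D3(BJ)/def2-SVP in the gas phase lies 5.0 kcal/mol over the calculated value.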